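The groups at the reacting atoms can be read from the reaction as drawn: `F[C:6]F.CCC(=O)[C:8](C)=[CH2:7]>>CCC(=O)[C@:8]1(C)[C:6](F)(F)[CH2:7]1`. As drawn, from left to right, this step is an addition of a singlet carbene to an alkene (cyclopropanation). The first reactant is difluorocarbene, `F[C:6]F`, and its carbon C6 carries two fluorine atoms as its only two partners. The second reactant is the ketone `[CH2:7]=[C:8](C)C(=O)CC`, in which a carbon-carbon double bond joins C7 to C8. C7 is the methylene end of that double bond, with two hydrogen atoms on it. C8 bears a methyl group and is bonded directly to the carbonyl carbon, whose remaining partners are the oxygen atom and an ethyl group. The product is one molecule, the cyclopropane `CCC(=O)[C@@:8]1(C)[CH2:7][C:6]1(F)F`, with C6, C7 and C8 as its ring atoms. Two bonds form, and both start from the carbene carbon: C6-C7 is a new bond and C6-C8 is a new bond. C7-C8 drops to a single bond and remains in the ring. C6 now has four partners, the two fluorine atoms, C7 and C8. C8 has four different groups on it, namely the methyl group, the carbonyl carbon, C6 and C7, and the drawing gives one configuration at that centre.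

All energies are electronic energies in the gas phase; both levels are run on one set of geometries, from B3LYP-D3(BJ)/def2-SVP; reaction energies are differences between the separate, relaxed molecules of the two sides. The reaction energy of this step is -54.2 kcal/mol at B3LYP-D3(BJ)/def2-SVP, -49.0 kcal/mol at ωB97M-V/def2-TZVP; the shift is +5.2 kcal/mol. In this class, with 134 steps counted, the same change of level shifts the reaction energy by +5.1 kcal/mol in the median, by +3.1 kcal/mol to +5.7 kcal/mol in eight of ten; among those counted, this step lies inside that span. Given a further step of the class, the class's rule gives that step's reaction energy at ωB97M-V/def2-TZVP as the one at B3LYP-D3(BJ)/def2-SVP plus 5.1 kcal/mol, usually to within 2.0 kcal/mol (how far that span reaches from its median); what the margin covers is the shift's spread among the counted steps, not the error of either level. On this step: -54.2 kcal/mol plus 5.1 kcal/mol gives -49.1 kcal/mol, against -49.0 kcal/mol at ωB97M-V/def2-TZVP; the two values lie 0.1 kcal/mol apart, inside the margin.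

How often such an estimate holds was counted on some computed cases of the class; for further cases it may hold less often.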